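Start with the drawing, and with the groups that sit on or next to the reacting atoms: `Brc1ccc(/[CH:2]=[CH:3]\[CH2:7][SiH3:5])cc1>>Brc1ccc([C@H:2]([SiH3:5])[CH:3]=[CH2:7])cc1`. As drawn, from left to right, this step is a 1,3-silyl shift of an allylsilane. What do you see on the left? The reactant is a benzene ring with two substituents para to each other: a bromine atom and the chain that reacts. That chain has three carbons. C2 is bonded to the ring and bears one hydrogen. C3 is its partner in the double bond and also bears one hydrogen. C7 is a methylene carbon, joined to C3 by a single bond, and it carries the silyl group: Si5 with its three hydrogens. Across the double bond between C2 and C3, the ring and C7 are drawn cis.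

Which atoms react, then? Four of them: Si5, C7, C3 and C2. And which bonds change? Si5-C7 breaks and Si5-C2 forms. C7-C3 rises to a double bond, and C3-C2 drops to a single bond. No bond to bromine changes, and none in the ring. What does silicon keep? Its three hydrogens, and one bond to carbon, now to a different carbon of the chain.

What is new in the product? C2 now bears the ring, one hydrogen, the silyl group and C3. Those are four different groups, and the drawing gives C2 one defined configuration. C3 and C7 now make up a terminal vinyl group, with C7 as its methylene end.

Geometries from B3LYP-D3(BJ)/def2-SVP; on them electronic energies in the gas phase, barriers from the reactant at its lowest located minimum. +0.1 kcal/mol: by so much this step's barrier moves from B3LYP-D3(BJ)/def2-SVP, 48.3 kcal/mol, to ωB97M-V/def2-TZVP, 48.4 kcal/mol. Among the 138 steps of its class computed alike the median move is -1.5 kcal/mol; between -2.7 kcal/mol and 0.0 kcal/mol lie eight of ten: this step lies over the upper end of that span. Add the class's median to a barrier at B3LYP-D3(BJ)/def2-SVP: in eight of ten or more of these steps the sum lay within 1.5 kcal/mol of the barrier at ωB97M-V/def2-TZVP; on a next step of the class allow for as much. For this step the sum is 46.8 kcal/mol and the barrier at ωB97M-V/def2-TZVP 48.4 kcal/mol: 1.6 kcal/mol apart, outside the allowance; without the median added the miss is 0.1 kcal/mol; this step is itself among the 138 steps counted.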